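`CO[C:7](=[O:1])[N-:9][N+:4]#[C:2]c1ccc(Br)cc1`

How much of the new C2-O1 bond exists at the saddle point of `CO[C:7](=[O:1])[N-:9][N+:4]#[C:2]c1ccc(Br)cc1>>CO[c:7]1[o:1][c:2](-c2ccc(Br)cc2)[n:4][n:9]1`? As drawn, from left to right, this step is a ring closure of an N-acyl nitrile imine to a 1,3,4-oxadiazole. The ring closes through the carbonyl oxygen of the alkoxycarbonyl group on nitrogen, not through that group's alkoxy oxygen. In the reactant, C2 carries the bromophenyl ring and is triple-bonded to N4, which bears the positive formal charge. N9 bears the negative formal charge and links N4 to C7, the carbon of the alkoxycarbonyl group. O1 is the carbonyl oxygen on C7. The drawing marks C2-O1 as the bond that forms. The drawn product holds a five-membered ring with two adjacent nitrogen atoms. C2-N4 stands as a triple bond in the reactant, C7-O1 as a double bond and N9-C7 as a single bond, and each of these lies in that ring in the product. How close have C2 and O1 come at the saddle point, how far have the neighbouring bonds moved by then, and what happens to the charges on the two atoms?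

The optimised saddle point has a C2-O1 distance of 2.23 Å at the transition state, against a C2-O1 distance of 1.38 Å at the product end of the path. The bond orders are of Wiberg's kind, in the IAO basis and the charges are IAO charges, at B3LYP-D3(BJ)/def2-SVP. C2-O1 has made 19% of its change in bond order at the transition state, with a C2-O1 bond order of 0.23. Around it, the chain shows a C2-N4 bond order of 2.17 and a C7-O1 bond order of 1.55, beside an N9-C7 bond order of 1.18. For the charges, the reactant has C2 with a charge of 0.10 e at the reactant end of the path and O1 with a charge of -0.49 e. The saddle point has C2 with a charge of 0.21 e at the transition state and O1 with a charge of -0.48 e. This is an early transition state. Along the path the bonds change in one stage.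

How high is the climb to this structure? Unless something else is named, an energy here is an electronic energy at ωB97M-V/def2-TZVP on geometries from B3LYP-D3(BJ)/def2-SVP in the gas phase, and a barrier is counted from the minimum at the reactant end of the path. The calculation gives a 7.0 kcal/mol barrier above the minimum at the reactant end of the path, in electronic energy at ωB97M-V/def2-TZVP//B3LYP-D3(BJ)/def2-SVP in the gas phase. The step ends at a -33.9 kcal/mol reaction energy between the minima at the two ends of the path, in electronic energy at ωB97M-V/def2-TZVP//B3LYP-D3(BJ)/def2-SVP in the gas phase.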